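The forecaster could see the drawn structures, the bonds that change, the level and the medium, and it could see no number from the calculation. The reaction as drawn is `C[C:9]#[CH:8].C[CH:4](N)[CH:2](C)N>>C[CH:9]=[CH2:8].C/[C:4](N)=[C:2](\C)N`. Partner A is `C[CH:4](N)[CH:2](C)N`, which bears H2, C2, C4 and H4, and partner B is `[CH:8]#[C:9]C`, which bears C8 and C9.

Reading the drawing, C2 and C4 are joined by a single bond in partner A, and each of them carries a methyl group, an amino group and one hydrogen. Partner B has a triple bond between C8 and C9, with a methyl group on C9 and a hydrogen on C8. H2 travels from C2 to C9, and H4 travels from C4 to C8. Two bonds form, C9-H2 and C8-H4, and two break, C2-H2 and C4-H4. C2-C4 rises to a double bond, and the triple bond C9-C8 ends as a double bond in the drawn product. The six atoms C2, H2, C9, C8, H4 and C4 make up the ring of the transition state.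

From these structures the forecaster reasoned that the amino groups would weaken the carbon-hydrogen bonds being broken. It reasoned that the nitrogen lone pairs would ease the loss of each hydrogen from C2 and C4. The forecaster thought the methyl groups would add a small push in the same direction. It argued that two carbon-hydrogen bonds breaking at once would still be the costly part of the step. The forecaster guessed a single figure for the barrier from that cost. The forecaster pictured both hydrogens in flight at the transition state. It expected C2-H2 to be clearly stretched. It expected the new bond C9-H2 to be still clearly long. The forecaster concluded that the transition state would be central.

Now the calculation, beginning with the height of the climb. Barriers are counted from the separated molecules; unless something else is named they are given in electronic energy, in the gas phase, at M06-2X/def2-TZVP//B3LYP-D3(BJ)/def2-SVP. For this step the calculation gives a barrier of 49.5 kcal/mol in electronic energy above the separated molecules at M06-2X/def2-TZVP//B3LYP-D3(BJ)/def2-SVP in the gas phase. The blind forecast of 38.0 kcal/mol for the barrier in electronic energy above the separated molecules at M06-2X/def2-TZVP//B3LYP-D3(BJ)/def2-SVP in the gas phase came out 11.5 kcal/mol too low. Between the two sides of the drawn equation stands a reaction energy in electronic energy between the separate, relaxed molecules of the two sides at M06-2X/def2-TZVP//B3LYP-D3(BJ)/def2-SVP in the gas phase that comes to -18.2 kcal/mol.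

The saddle point itself has a single imaginary frequency of 1255i cm-1, and the path runs in one stage. Start with H2, the hydrogen leaving C2. The bond it leaves shows C2-H2 measuring 1.11 Å at the reactant end of the path and C2-H2 measuring 1.37 Å at the transition state. The forecast of 1.33 Å for C2-H2 came out 0.04 Å too short, which counts as a hit. H2 lands on C9. That bond comes to C9-H2 measuring 1.10 Å at the product end of the path, and the optimised saddle point has C9-H2 measuring 1.34 Å at the transition state. The forecast of 1.50 Å for C9-H2 came out 0.16 Å too long.

H4 is the other traveller. Its old bond shows C4-H4 measuring 1.10 Å at the reactant end of the path and C4-H4 measuring 1.24 Å at the transition state. Its new bond shows C8-H4 measuring 1.57 Å and C8-H4 measuring 1.09 Å at the product end of the path. C8-H4 at the transition state, 1.57 Å, is longer than C2-H2, 1.37 Å.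

Lengths give the geometry, and the electrons come next. By bond order is meant the Wiberg bond order in the IAO basis, by charge the IAO charge, at B3LYP-D3(BJ)/def2-SVP. For the two breaking bonds, the bond order of C2-H2 at the transition state, 0.46, is smaller than that of C4-H4, 0.63. For the two forming bonds, the bond order of C8-H4 at the transition state, 0.30, is smaller than that of C9-H2, 0.46. The two carbon-carbon bonds show a C2-C4 bond order of 1.12 at the transition state and a C9-C8 bond order of 2.33.

The frontier orbitals of the two partners include the HOMO of partner A at -6.1 eV at B3LYP-D3(BJ)/def2-SVP and the LUMO of partner B at 1.3 eV at B3LYP-D3(BJ)/def2-SVP. The gap from the HOMO of partner B to the LUMO of partner A at B3LYP-D3(BJ)/def2-SVP, 8.6 eV, is larger than the gap from the HOMO of partner A to the LUMO of partner B at B3LYP-D3(BJ)/def2-SVP, 7.4 eV. Charge moves between the molecules as well: partner A has given up 0.20 e of charge at the transition state, and partner B has taken up 0.20 e of charge at the transition state. Within partner B, the calculation has C8 with a charge of -0.26 e at the reactant end of the path and C8 with a charge of -0.31 e at the transition state.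

How far along is each bond at the saddle point? C2-H2 has covered 51% of the way to its product bond order, and C9-H2 has covered 49% of the way to its product bond order. C4-H4 has covered 33% of the way to its product bond order, and C8-H4 has covered 32% of the way to its product bond order. The motion across the barrier top is shared out too: C2-H2 makes up 37% of the stretching of the four forming and breaking bonds in the imaginary mode, and C9-H2 makes up 34% of the stretching of the four forming and breaking bonds in the imaginary mode. At the transition state, C8-H4 is less advanced than C9-H2. The four forming and breaking bonds have made 41% of their change in bond order on average at the transition state, with a synchronicity of 0.86 at the transition state. The blind forecast that the transition state would be central holds: the transition state is central.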